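The question is how high the barriers are on the four paths by which the diene `Br[C:1]([CH:3]=[CH2:4])=[CH2:2]` and the aldehyde `Fc1ccc(C[CH:9]=[O:7])cc1` combine, and what their transition states look like.

In the diene, bromine sits on C1, which is bonded to the methylene end C2 and to C3, and C3 carries the methylene end C4. In the aldehyde, C9 is doubly bonded to O7 and carries a benzyl group with fluorine on its ring. Two bonds form on every path, one at C9 and one at O7, and the paths differ in which diene end each of them takes. On the meta paths C2-C9 and C4-O7 form, as drawn in `Br[C:1]([CH:3]=[CH2:4])=[CH2:2].Fc1ccc(C[CH:9]=[O:7])cc1>>Fc1ccc(C[C@@H:9]2[CH2:2][C:1](Br)=[CH:3][CH2:4][O:7]2)cc1`, giving `Fc1ccc(C[C@@H:9]2[CH2:2][C:1](Br)=[CH:3][CH2:4][O:7]2)cc1`. On the para paths C4-C9 and C2-O7 form, giving `Fc1ccc(C[C@H:9]2[CH2:4][CH:3]=[C:1](Br)[CH2:2][O:7]2)cc1`. In both products C1-C3 rises to a double bond, C2-C1 drops to a single bond, C3-C4 drops to a single bond and C9-O7 drops to a single bond. Each of the two regiochemistries comes as an exo and an endo path, which gives the names exo meta, exo para, endo para and endo meta.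

The forecaster reasoned that positive character would gather over the three diene carbons left unbonded once the carbon-carbon bond ran ahead of the carbon-oxygen bond. It reasoned that on the meta paths this character would reach C4 and C1, where the bromine could help through its lone pairs. The forecaster thought that on the para paths it would sit on C3 and C2, and that the bromine could only withdraw inductively. The forecaster expected that both meta paths would lie below both para paths. The forecaster reasoned that the fluorinated ring would attract the diene on an endo path, and that this would place each endo path slightly below its exo partner.

The level is ωB97M-V/def2-TZVP//B3LYP-D3(BJ)/def2-SVP in the gas phase, the energies are given in electronic energy and a barrier is counted from the separated molecules, unless something else is named. The blind forecast that the barriers would rise in the order the endo meta path, the exo meta path, the endo para path and the exo para path holds as far as the calculation tells them apart: in rising order of the barrier in electronic energy above the separated molecules at ωB97M-V/def2-TZVP//B3LYP-D3(BJ)/def2-SVP in the gas phase: the exo meta path, 23.5 kcal/mol, and the endo meta path, 23.6 kcal/mol, about the same; the endo para path, 25.0 kcal/mol, and the exo para path, 25.8 kcal/mol, about the same.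

Within the meta pair, the barrier in electronic energy above the separated molecules at ωB97M-V/def2-TZVP//B3LYP-D3(BJ)/def2-SVP in the gas phase of the endo meta path and that of the exo meta path lie 0.1 kcal/mol apart, which counts as about the same, and the exo meta path and the endo meta path lie too close to name a winner. Across the two regiochemistries, the barrier in electronic energy above the separated molecules at ωB97M-V/def2-TZVP//B3LYP-D3(BJ)/def2-SVP in the gas phase of the endo para path lies 1.5 kcal/mol above that of the exo meta path. The barrier in electronic energy above the separated molecules at ωB97M-V/def2-TZVP//B3LYP-D3(BJ)/def2-SVP in the gas phase of the exo para path lies 2.3 kcal/mol above that of the exo meta path. The four paths span a range of 2.3 kcal/mol between the lowest and the highest value of the barrier in electronic energy above the separated molecules at ωB97M-V/def2-TZVP//B3LYP-D3(BJ)/def2-SVP in the gas phase in the series.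

What do the transition states look like? At each of them the reacting atoms form a ring of six atoms. By bond order is meant the Wiberg bond order in the IAO basis, by charge the IAO charge, at B3LYP-D3(BJ)/def2-SVP. The transition state is central in all four paths.

The new bonds can now be followed path by path. C2-C9 has covered 48% of the way to its product bond order at the transition state of the exo meta path, and C4-O7 has covered 34% of the way to its product bond order. The exo para path joins the other atom pairs: C4-C9 has covered 46% of the way to its product bond order at the transition state of the exo para path, and C2-O7 has covered 38% of the way to its product bond order. The endo para path concerns those two bonds as well: C4-C9 has covered 48% of the way to its product bond order at the transition state of the endo para path, and C2-O7 has covered 37% of the way to its product bond order. The endo meta path returns to the atom pairs of the exo meta path: C2-C9 has covered 45% of the way to its product bond order at the transition state of the endo meta path, and C4-O7 has covered 36% of the way to its product bond order.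

Next come the charges at these saddle points, atom by atom. On the meta pair the diene end that meets C9 shows C2 with a charge of -0.30 e at the transition state of the exo meta path and C2 with a charge of -0.31 e at the transition state of the endo meta path. The diene end that meets O7 there shows C4 with a charge of -0.12 e at the transition state of the exo meta path and C4 with a charge of -0.12 e at the transition state of the endo meta path. On the para pair the diene end that meets C9 shows C4 with a charge of -0.29 e at the transition state of the exo para path and C4 with a charge of -0.29 e at the transition state of the endo para path. The diene end that meets O7 there shows C2 with a charge of -0.13 e at the transition state of the exo para path and C2 with a charge of -0.13 e at the transition state of the endo para path. At the carbonyl, the exo meta path has C9 with a charge of 0.17 e at the transition state of the exo meta path and O7 with a charge of -0.45 e. The exo para path has C9 with a charge of 0.16 e at the transition state of the exo para path and O7 with a charge of -0.44 e.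

Beyond the saddle points lie the two products. In rising order of the reaction energy in electronic energy between the separate, relaxed molecules of the two sides at ωB97M-V/def2-TZVP//B3LYP-D3(BJ)/def2-SVP in the gas phase: the endo meta path, -30.0 kcal/mol, and the exo meta path, -29.7 kcal/mol, and the endo para path, -29.6 kcal/mol, and the exo para path, -29.4 kcal/mol, about the same.

One further set of barriers completes the answer. The exo meta path has a barrier on the exo meta path of 17.2 kcal/mol in electronic energy above the separated molecules at B3LYP-D3(BJ)/def2-SVP in the gas phase. The exo para path has a barrier on the exo para path of 19.5 kcal/mol in electronic energy above the separated molecules at B3LYP-D3(BJ)/def2-SVP in the gas phase. The endo para path has a barrier on the endo para path of 17.8 kcal/mol in electronic energy above the separated molecules at B3LYP-D3(BJ)/def2-SVP in the gas phase. The endo meta path has a barrier on the endo meta path of 17.4 kcal/mol in electronic energy above the separated molecules at B3LYP-D3(BJ)/def2-SVP in the gas phase.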